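What does the step `O=C[NH:9][CH:3]1C[CH2:4]1>>O=C[NH+:9]=[C-:3]C[CH3:4]` do to its bonds, and what barrier does it have in two kinds of calculation? C4-H3 has to be made, while C3-H3 and C3-C4 have to be broken, and N9-C3 rises to a double bond. The class of this step gathers steps that start from one molecule, drawn from two public data sets and recomputed alike, in each of which, as here, a carbon-hydrogen bond forms, a carbon-carbon bond breaks, a carbon-hydrogen bond breaks and a carbon-nitrogen single bond becomes a double bond. The sorting looks at the changing bonds and at which of them share an atom, at nothing beyond in the molecule; the members hold up to 10 non-hydrogen atoms. The reactant `O=C[NH:9][CH:3]1C[CH2:4]1` is a formamide: N9 carries the formyl group, one hydrogen and a cyclopropyl ring. That ring has three carbons: C3, which bears N9 and H3, the methylene carbon C4, and a third, unlabelled methylene carbon. C3 is the one ring carbon with a substituent other than hydrogen. H3 starts on C3, and C4 is the ring neighbour that receives it. The reactant carries no formal charge on any atom. The product `[CH3:4]C[C-:3]=[NH+:9]C=O` is an open chain: C4 is a methyl end holding the former H3 and joined through the unlabelled methylene to C3, C3 bears no hydrogen and a formal negative charge, and N9, double-bonded to C3, bears a formal positive charge beside its hydrogen and formyl group. The geometries come from B3LYP-D3(BJ)/def2-SVP; the barriers, electronic energies in the gas phase, count from the minimum at the reactant end of the path. Between B3LYP/def2-SVP and B3LYP-D3(BJ)/def2-SVP this step's barrier moves by +0.1 kcal/mol: from 59.3 kcal/mol to 59.4 kcal/mol. The class's own record, 94 steps computed alike: a median move of 0.0 kcal/mol, eight of ten from -0.5 kcal/mol to +0.4 kcal/mol: this step lies inside that span. In the median the class hardly moves, by 0.0 kcal/mol: what matters is the allowance; the barrier at B3LYP-D3(BJ)/def2-SVP of a next step computed alike is estimated by its barrier at B3LYP/def2-SVP with the class's median added, give or take 0.5 kcal/mol: it held in eight of ten or more of these steps. If nothing is added, this step's barrier at B3LYP/def2-SVP is 0.1 kcal/mol off the one at B3LYP-D3(BJ)/def2-SVP; once the median is added the distance is 0.1 kcal/mol (the sum: 59.3 kcal/mol): within the allowance. This step belongs to the 94 steps counted.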